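`C[C:7]#[N+:2][N-:4][C:1](c1ccc(F)cc1)=[C:8](C)[CH3:3]`

Two methyl groups stand on C8, and C3 is the carbon of one of them. C7 carries a further methyl group and has N2 as its neighbour. The reaction as drawn is `C[C:7]#[N+:2][N-:4][C:1](c1ccc(F)cc1)=[C:8](C)[CH3:3]>>C/[CH:7]=[N:2]/[N:4]=[C:1](/c1ccc(F)cc1)[C:8](C)=[CH2:3]`.

The step drawn here, read from left to right, is a [1,6] shift of hydrogen from a methyl group, cis to the dipole on the far carbon of the vinyl group, to the nitrile carbon of an N-vinyl nitrile imine, giving an azine. This shift is one of two rival steps of this nitrile imine, and this calculation does not show it to beat the other, ring closure to a 4H-pyrazole.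

What does the molecule on the left look like? Its chain runs from C7 through N2 and N4 to C1 and on to C8. C7 and N2 share a triple bond. N2 bears a formal positive charge, and N4, singly bonded to N2, bears a formal negative charge. C1 carries a fluorophenyl group, with the fluorine para to C1, and shares a double bond with C8. C3 holds three hydrogens, H3 among them, and C7 holds none.

What stands on the right? The molecule there is an open-chain azine with no formal charges on any atom. C7 bears one hydrogen, the former H3, next to its methyl group. C3 is a methylene end with two hydrogens, and C8 has a methyl group as its remaining substituent. C1 is bonded to the fluorophenyl group, to N4 and to C8.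

Which bonds differ between the two sides? H3-C7 is the new bond, and H3-C3 is lost: H3 passes from C3 to C7. C3-C8 rises to a double bond. C1-N4 rises to a double bond. C8-C1 drops to a single bond. N2-C7, triple on the left, is a double bond on the right.

Each reaction energy is taken between the reactant and the product, each at its lowest located minimum; both levels are run on one set of geometries, from B3LYP-D3(BJ)/def2-SVP; the energies are electronic, in the gas phase. For this step the calculation gives a reaction energy of -24.0 kcal/mol at M06-2X/def2-TZVP and of -27.5 kcal/mol at ωB97M-V/def2-TZVP: a shift of -3.5 kcal/mol. Within the class, over 99 counted steps, the median shift is -3.7 kcal/mol and eight of ten fall between -5.1 kcal/mol and -2.9 kcal/mol; this step is not among those counted; it lies inside that span. For a further step in this class, the class's rule gives that step's reaction energy at ωB97M-V/def2-TZVP as the one at M06-2X/def2-TZVP less 3.7 kcal/mol, usually to within 1.4 kcal/mol, that span's farthest reach from its median; what the margin covers is the shift's spread among the counted steps, not the error of either level. This step by the rule: -24.0 kcal/mol less 3.7 kcal/mol comes to -27.7 kcal/mol; the value computed at ωB97M-V/def2-TZVP is -27.5 kcal/mol; the two values lie 0.2 kcal/mol apart, inside the margin; taken over unchanged, the value at M06-2X/def2-TZVP would lie 3.5 kcal/mol from the one at ωB97M-V/def2-TZVP.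

How often such an estimate holds was counted on some computed cases of the class; for further cases it may hold less often.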